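`c1(C)[n:7][c:8]2c(c(n1)N(CC)CCCC)n[n:6][n:2]2-[c:1]1[c:4](cc(OC)c[c:9]1[Cl:3])[O:5]C`

Start with the neighbours of the N2-C1 bond, in this molecule: `c1(C)[n:7][c:8]2c(c(n1)N(CC)CCCC)n[n:6][n:2]2-[c:1]1[c:4](cc(OC)c[c:9]1[Cl:3])[O:5]C`. Of the four atoms beside the axis, C8 belongs to a fused ring, N6 is bare, C9 bears a chlorine and C4 bears a methoxy group. Note the atoms one bond further out: N7 is bonded to C8, O5 to C4, and Cl3 to C9. The benzene ring hangs from N2 of a triazole, and that triazole is fused to a pyrimidine. The rest of the scaffold sits away from this bond: an amine carrying butyl and ethyl groups, a methyl group between the pyrimidine nitrogens, and a second methoxy group para to C1. No bond forms or breaks: this is a rotation around the bond between two aromatic rings, by way of the flat form. Going through the plane brings C8 past C4 and N6 past C9. The source of both geometries and energies is OrbMol v2, which is a neural network potential.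

The forecaster reasoned from the drawing alone. With both ortho positions of the aryl ring occupied, the forecaster judged a coplanar arrangement strongly disfavoured, and saw little conjugation to offset it, as the lone pair on N2 was already committed to the aromatic triazole. The start was taken to lie somewhat off perpendicular, as the two sides of the azole were unequal and the methoxy group was smaller than the chlorine. On the flat form, the forecaster pictured the chlorine pressed against N6 and its in-plane lone pair, while O5 faced C8 and the lone pair of N7 beyond it. Relief seemed available: the methyl of the methoxy group could turn away, the five-membered ring splayed its exocyclic angles, the azole side carried no hydrogen, and the exocyclic bond could bend. Weighing these, the forecaster settled on a moderate barrier, set mainly by the chlorine against N6.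

Now the calculation, taking the shape first. The twist of one ring against the other goes from about 80° at the outset to 0° at the top and to about 80° at the finish. The guess of 78° for the twist at the start was about 2° too narrow. Two contacts deserve a look. At the top, where C8 meets C4, N7···O5 is down to 2.52 Å. Where N6 passes C9, N6···Cl3 closes to 2.74 Å at the top. The bond itself and its neighbouring angle give the next readings. N2-C1 comes to 1.45 Å at the top, against 1.41 Å at the outset and 1.41 Å at the finish. The angle N2-C1-C9 goes from 122° at the outset to 124° at the top and to 122° at the finish.

Turning to energy, keep the scale in mind. The zero is the starting form, with gas-phase electronic energy, if nothing else is said. The calculation returns a barrier of 23.0 kcal/mol in electronic energy. One starting conformer underlies the barrier. On the barrier in electronic energy the forecaster gave 14.0 kcal/mol, which is 9.0 kcal/mol too low. Alongside it stands 22.9 kcal/mol as the free energy of activation at 298 K (Grimme's treatment of low modes). The potential mimics ωB97M-V in def2-TZVPD. The end minus the start comes to 0.1 kcal/mol in electronic energy, and the two count as level. In free energy at 298 K, the end minus the start is 0.1 kcal/mol. A second flat form, C8 beside C9, was left out.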